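`O=[S:1]1(=O)[CH2:7][C:3](c2cccc(Cl)c2)=[C:8](C(F)(F)F)[CH2:2]1>>O=[S:1]=O.FC(F)(F)[C:8]([C:3](c1cccc(Cl)c1)=[CH2:7])=[CH2:2]`

`O=[S:1]1(=O)[CH2:7][C:3](c2ccccc2F)=[C:8](C(F)(F)F)[CH2:2]1>>O=[S:1]=O.Fc1ccccc1[C:3](=[CH2:7])[C:8](C(F)(F)F)=[CH2:2]`

As drawn, from left to right, either reaction is a cheletropic loss of sulfur dioxide from a 3-sulfolene to a diene.

The 3-chlorophenyl member and the 2-fluorophenyl member differ in a single group, the aryl ring on C3. In the 3-chlorophenyl member that ring carries chlorine at the meta position relative to its link to C3; in the 2-fluorophenyl member it carries fluorine at the ortho position. Each reactant is a five-membered ring of one sulfur atom and four carbon atoms, with two oxygen atoms on the sulfur. Going round the ring from S1, the atoms are C7, C3, C8 and C2. C7 and C2 are methylene carbons bonded to S1, while C3 and C8 are joined by the ring's double bond. C8 bears the trifluoromethyl group. In both reactions C7-S1 and C2-S1 break, and no bond is drawn between atoms that were unconnected. C3-C8 drops to a single bond, C7-C3 rises to a double bond, and C8-C2 rises to a double bond. The aryl ring thus stands on C3, an atom that keeps its neighbours and exchanges its double bond to C8 for one to C7. C3 is bonded to C7, which loses its bond to sulfur. The chlorine and the fluorine stand on the aryl ring, away from the reacting atoms. Each reaction gives sulfur dioxide, which holds S1 with its two oxygen atoms, and an open-chain diene with methylene ends at C7 and C2, the trifluoromethyl group on C8 and the member's own aryl ring on C3.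

The energies at both levels rest on the geometries optimised at B3LYP-D3(BJ)/def2-SVP; two barriers that lie 1.0 kcal/mol or less apart count as too close to call; a barrier means, for both members, the height above the reactant at its lowest located minimum; electronic energy and the gas phase hold for every barrier here.

The barriers at B3LYP/def2-SVP are 20.9 kcal/mol for the 3-chlorophenyl member and 21.9 kcal/mol for the 2-fluorophenyl member; with 1.0 kcal/mol between the two, the barriers are too close to call.

At B3LYP-D3(BJ)/def2-SVP the barrier is 20.0 kcal/mol for the 3-chlorophenyl member and 21.1 kcal/mol for the 2-fluorophenyl member, a gap of 1.1 kcal/mol with the 3-chlorophenyl member as the lower.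

Set against B3LYP/def2-SVP, B3LYP-D3(BJ)/def2-SVP moves the 3-chlorophenyl member's barrier by -0.9 kcal/mol and the 2-fluorophenyl member's by -0.8 kcal/mol; the gap between the two, counted as the 2-fluorophenyl member's barrier less the 3-chlorophenyl member's, changes from +1.0 kcal/mol to +1.1 kcal/mol, by 0.1 kcal/mol.

Among 397 counted pairs that 293 reactions of the class form, a single barrier moves by a median of 0.7 kcal/mol, the gap of a pair by a median of 0.5 kcal/mol, signs left aside; eight of ten gaps keep within 1.1 kcal/mol; 246 of the pairs have a gap that is called at B3LYP/def2-SVP: at B3LYP-D3(BJ)/def2-SVP the order is kept in 192 of these, turned round in none and too close to call in 54; the count holds this pair too.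

Where a further pair of the class comes in, take the gap at B3LYP/def2-SVP as the estimate of the gap at B3LYP-D3(BJ)/def2-SVP, usually to within 1.1 kcal/mol; a single barrier moves further, though by less than twice as much: 0.7 kcal/mol in the median against 0.5 kcal/mol; what is counted is how the change of level carries through a pair, not the error of either level.

Here the gap moves by 0.1 kcal/mol and so lies within the 1.1 kcal/mol that eight of ten keep; too close to call at B3LYP/def2-SVP, the pair's order is called at B3LYP-D3(BJ)/def2-SVP: the 3-chlorophenyl member has the lower barrier.

How often such an estimate holds was counted on some computed cases of the class; for further cases it may hold less often.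

On the same geometries the more reliable ωB97M-V/def2-TZVP gives barriers of 34.2 kcal/mol for the 3-chlorophenyl member and 34.8 kcal/mol for the 2-fluorophenyl member.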